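The sulfine `C/[C:2](=[S+:3]\[O-:6])C1OCCO1` carries a methyl group and a five-membered ring with two oxygen atoms on C2, and C2 is doubly bonded to S3, which bears O6; S3 is drawn with a positive charge and O6 with a negative one. The alkene `[CH2:7]=[CH:4]C(F)(F)F` has the trifluoromethyl group on C4 and ends in the methylene carbon C7. The two partners meet as `C/[C:2](C1OCCO1)=[S+:3]\[O-:6].FC(F)(F)[CH:4]=[CH2:7]>>C[C@:2]1(C2OCCO2)[S:3][O:6][CH2:7][C@@H:4]1C(F)(F)F`. As drawn, from left to right, this step is a 1,3-dipolar cycloaddition of a sulfine (a thiocarbonyl oxide) to an alkene. C2-C4 and O6-C7 are new bonds, and the product `C[C@:2]1(C2OCCO2)[S:3][O:6][CH2:7][C@@H:4]1C(F)(F)F` holds C2, S3, O6, C7 and C4 in a five-membered ring. C2-S3 drops to a single bond, and C4-C7 drops to a single bond.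

The forecaster reasoned that the new bond between C2 and C4 would join the two most hindered atoms. It expected this to raise the barrier somewhat. It reasoned that two strong new bonds would replace two weaker pi bonds, so the step should release energy. It expected the weak sulfur-oxygen single bond in the ring to temper that gain.

The saddle point of this step can be quoted as several numbers, and the convention comes before any of them. What follows is electronic energy at ωB97M-V/def2-TZVP on geometries from B3LYP-D3(BJ)/def2-SVP in the gas phase wherever nothing else is named, with each barrier counted from the separated molecules. The transition state computed for this step is the exo one; the endo one lies lower in energy. The climb from the two partners to the saddle point comes to a 24.8 kcal/mol barrier in electronic energy above the separated molecules at ωB97M-V/def2-TZVP//B3LYP-D3(BJ)/def2-SVP in the gas phase. The blind forecast of 16.0 kcal/mol for the barrier in electronic energy above the separated molecules at ωB97M-V/def2-TZVP//B3LYP-D3(BJ)/def2-SVP in the gas phase lies 8.8 kcal/mol under the calculated value.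

The next variable is the level of theory, with the structures left untouched. Keeping the structures of the saddle point and of the minima on both sides as B3LYP-D3(BJ)/def2-SVP gave them, the barrier in electronic energy above the separated molecules in the gas phase is 12.8 kcal/mol at B3LYP-D3(BJ)/def2-SVP, 21.9 kcal/mol at B3LYP/6-31G(d), 13.1 kcal/mol at B3LYP-D3(BJ)/6-31G(d), 17.7 kcal/mol at ωB97X-D/def2-SVP and 24.8 kcal/mol at ωB97M-V/def2-TZVP. Three of these values can be set beside the level that supplied the geometries. For the first, set against B3LYP-D3(BJ)/def2-SVP, B3LYP/6-31G(d)//B3LYP-D3(BJ)/def2-SVP raises the barrier, counted from the separated molecules, by 9.1 kcal/mol, both in electronic energy in the gas phase. For the second, set against B3LYP-D3(BJ)/def2-SVP, B3LYP-D3(BJ)/6-31G(d)//B3LYP-D3(BJ)/def2-SVP moves the barrier, counted from the separated molecules, by 0.3 kcal/mol, which counts as about the same, both in electronic energy in the gas phase. For the third, set against B3LYP-D3(BJ)/def2-SVP, ωB97X-D/def2-SVP//B3LYP-D3(BJ)/def2-SVP raises the barrier, counted from the separated molecules, by 4.9 kcal/mol, both in electronic energy in the gas phase.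

The last variable is the medium, with two continuum treatments for each of two solvents. Going from the gas phase to a conductor-like polarizable continuum model of acetonitrile at B3LYP-D3(BJ)/def2-SVP, in electronic energy, raises the barrier, counted from the separated molecules, by 3.2 kcal/mol, and going from the gas phase to the SMD (solvation model based on density) continuum model of acetonitrile at B3LYP-D3(BJ)/def2-SVP, in electronic energy, raises the barrier, counted from the separated molecules, by 2.4 kcal/mol. With the other solvent, going from the gas phase to a conductor-like polarizable continuum model of toluene at B3LYP-D3(BJ)/def2-SVP, in electronic energy, raises the barrier, counted from the separated molecules, by 1.7 kcal/mol, and going from the gas phase to the SMD (solvation model based on density) continuum model of toluene at B3LYP-D3(BJ)/def2-SVP, in electronic energy, raises the barrier, counted from the separated molecules, by 1.4 kcal/mol.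

What remains is where the step leads. The step has a reaction energy of -30.3 kcal/mol in electronic energy between the minima at the two ends of the path at ωB97M-V/def2-TZVP//B3LYP-D3(BJ)/def2-SVP in the gas phase. The same path has a reaction energy of -35.8 kcal/mol in electronic energy between the minima at the two ends of the path at B3LYP-D3(BJ)/def2-SVP in the gas phase. The separated sides have a reaction energy of -35.9 kcal/mol in electronic energy between the separate, relaxed molecules of the two sides at ωB97M-V/def2-TZVP//B3LYP-D3(BJ)/def2-SVP in the gas phase. The blind forecast of -32.0 kcal/mol for the reaction energy in electronic energy between the separate, relaxed molecules of the two sides at ωB97M-V/def2-TZVP//B3LYP-D3(BJ)/def2-SVP in the gas phase lies 3.9 kcal/mol over the calculated value.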